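`C[c:3]1c2cc(N(Cc3ccc(Br)cc3)S(=O)(=O)c3ccc(Br)cc3)ccc2o[c:5]1[C:6]([N:1]1[CH2:2]C(=O)NC[CH2:4]1)=[O:7]`

Start with the link that moves, C6-N1, which ties a carbonyl carbon to the nitrogen of the lactam ring. Here is the whole molecule: `C[c:3]1c2cc(N(Cc3ccc(Br)cc3)S(=O)(=O)c3ccc(Br)cc3)ccc2o[c:5]1[C:6]([N:1]1[CH2:2]C(=O)NC[CH2:4]1)=[O:7]` The step is a turn around the carbon-nitrogen bond of a tertiary amide. On one side of N1 sits C2, bonded to the lactam carbonyl, and on the other sits C4. At the far end of the carbonyl, C6 is bonded to C5 of the furan ring, and C3 beside it carries a methyl group, while the sulfonamide arm hangs from the benzene ring at the opposite end of the fused system. A neural network potential named OrbMol v2 yielded both energies and geometries.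

The forecaster took the cost of the turn to come mainly from losing the donation of the nitrogen lone pair into the carbonyl, and judged it below that of a simple dialkyl amide, because C6 already drew on the electron-rich benzofuran, the lactam carbonyl on C2 made N1 a poorer donor, and the methyl on C3 crowded the starting form. The forecaster also reasoned that the gas phase offered no polar surroundings to favour the more polar starting amide over the saddle. The two ends differed, in this view, only in which ring carbon sat near O7, and the forecaster therefore took them to be close in energy. The sulfonamide arm looked remote to the forecaster, a spectator apart from minor dispersion contacts. At the saddle the forecaster pictured N1 turning pyramidal, its lone pair lying roughly in the carbonyl plane and pointing away from O7, with C6-N1 stretching while C6 drew more on the furan ring.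

What did the calculation find at the two ends? Gas-phase electronic energy is meant, counted from the starting form. The end minus the start comes to 0.0 kcal/mol, and the two count as level. The side of O7 is held by C4 in the form it leaves and by C2 in the form it reaches. The turn costs you a barrier of 13.2 kcal/mol. The barrier comes from one starting conformer. The forecast of 13.5 kcal/mol for the barrier turned out 0.3 kcal/mol too high. The potential was trained to match ωB97M-V in def2-TZVPD.

What happens along the axis? C6-N1 is 1.37 Å in the form it leaves, 1.44 Å at the transition state and 1.36 Å in the form it reaches. The guess of 1.45 Å for the axis at the saddle point ended up 0.01 Å too long. The sum of the three bond angles at N1 is 357° in the form it leaves, about 330° in the transition state and 358° in the form it reaches.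

Does the neighbouring link join in? C5-C6 turns as well on the way. C6-C5 is 1.49 Å in the form it leaves, 1.47 Å at the saddle and 1.49 Å in the form it reaches. The departure from flat about C5-C6 is about 30° in the form it leaves, about 0° at the saddle and about 30° in the form it reaches.

And where do the ring carbons go at the top? At the saddle point C4 and C2 straddle the carbonyl plane and lean toward O7. The torsion angle O7-C6-N1-C4 reads 62° at the saddle, against about 0° in the form it leaves and about 160° in the form it reaches. The torsion angle O7-C6-N1-C2 reads -60° in the transition structure, against about -155° in the form it leaves and about -5° in the form it reaches. Only one of the two ways over the top was calculated.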